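Start with what is drawn, and with the groups that sit on the reacting atoms: `CCC(=O)c1cccc(-[n:2]2[n:7][c:6](C)[o:3][c:1]2=O)c1>>CCC(=O)c1cccc([N-:2][N+:7]#[C:6]C)c1.O=[C:1]=[O:3]`. The step drawn here, read from left to right, is a loss of carbon dioxide from a 1,3,4-oxadiazol-2(3H)-one to a nitrile imine.

What is the reactant, then? You have a five-membered ring of N2, N7, C6, O3 and C1. Go round it and read what each atom carries. N2 bears a benzene ring, and that benzene ring holds a propanoyl group, an ethyl ketone, meta to N2. N7 stands between N2 and C6 and carries no substituent. C6 bears a methyl group. O3 links C6 to C1. C1 bears a carbonyl oxygen outside the ring, and it is bonded to N2 as well.

Which ring bonds must break? Two of them: C6-O3 and N2-C1. Cutting those two divides the ring into two fragments, one holding N2, N7 and C6, the other holding C1 and O3 with the carbonyl oxygen. No bond forms between atoms that were apart. What about the three bonds that stay? C1-O3 rises to a double bond, which gives C1 two double bonds to oxygen, and that fragment is the carbon dioxide on the right of the arrow. C6-N7 is drawn as a triple bond in the other product, with C6 keeping its methyl group. N7 now carries a formal positive charge and N2, still bearing the benzene ring, a formal negative charge, and the N7-N2 link between them is drawn as a single bond. The propanoyl group stands in reactant and product alike, drawn the same on both sides.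

Counted from the reactant at its lowest located minimum; in this class one molecule passes through the saddle point; all at B3LYP-D3(BJ)/def2-SVP, geometries and harmonic frequencies too, as an ideal gas at 298.15 K and 1 atm. Added here are the changes in zero-point energy and thermal enthalpy and the entropy term, which is minus the temperature times the change in entropy. 53.6 kcal/mol in electronic energy, 47.8 kcal/mol in free energy: a correction of -5.8 kcal/mol. The entropy term alone comes to -3.1 kcal/mol: a single molecule keeps its translation and nearly all its rotation on the way to the saddle point. Over 83 counted reactions of the class: a median of -5.0 kcal/mol, -5.7 kcal/mol to -4.2 kcal/mol for four in five; here it lies under that range. For a further reaction of the class: its electronic barrier less 5.0 kcal/mol, margin 0.8 kcal/mol: enough in at least four of five counted reactions. What the median correction gives here, 48.6 kcal/mol, misses the computed 47.8 kcal/mol by 0.8 kcal/mol: inside the margin; the margin is the longer of that range's two sides from the median, so a reaction beyond the end nearer the median can still lie inside it.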